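Start with what sits on the reacting atoms, as drawn: `CC(=O)[N-:5][N+:2](C)=[CH2:6].CC(=O)[C:9](C)=[CH2:1]>>CC(=O)[N:5]1[N:2](C)[CH2:6][C@@:9](C)(C(C)=O)[CH2:1]1`. The step drawn here, read from left to right, is a 1,3-dipolar cycloaddition of an azomethine imine to an alkene.

On the left, the dipole is a chain of three atoms, C6, N2 and N5. C6 is an unsubstituted methylene end, double-bonded to N2. N2 carries a methyl group and the formal plus charge. N5 carries an acetyl group and the formal minus charge. The alkene partner is a neutral molecule: C1 is its methylene end, double-bonded to C9, and C9 carries a methyl group and an acetyl group. On the right stands one neutral molecule, a five-membered ring of three carbons and two nitrogens, and no atom of either partner is missing from it. Two new bonds close the ring: C6-C9 forms between the methylene end of the dipole and the substituted alkene carbon, and N5-C1 forms between the acetyl-bearing nitrogen and the methylene end of the alkene. No bond is gone outright: C6-N2 drops to a single bond, and so does C9-C1. Neither formal charge remains in the product. C9 now has four carbon neighbours, the methyl carbon, the acetyl carbonyl carbon, C6 and C1, and it is drawn as a stereocentre.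

The comparison is of electronic energies in the gas phase; a reaction energy is the difference between the separate, relaxed molecules of the two sides; the geometries come from B3LYP-D3(BJ)/def2-SVP and stay the same at both levels. This step's reaction energy is -44.0 kcal/mol at B3LYP-D3(BJ)/def2-SVP and -46.3 kcal/mol at ωB97M-V/def2-TZVP; that is a shift of -2.3 kcal/mol. Among the 238 steps counted for this class, the shift has a median of -1.9 kcal/mol, eight of ten from -2.9 kcal/mol to -0.7 kcal/mol; this step, one of those counted, lies inside that span. For a further step of this class, the class's rule gives that step's reaction energy at ωB97M-V/def2-TZVP as the one at B3LYP-D3(BJ)/def2-SVP less 1.9 kcal/mol, with a margin of 1.2 kcal/mol, that span's farthest reach from its median; the margin is on the shift between the two levels alone, not on how accurate either level is. This step by the rule: -44.0 kcal/mol less 1.9 kcal/mol comes to -45.9 kcal/mol, where ωB97M-V/def2-TZVP gives -46.3 kcal/mol; the two values lie 0.4 kcal/mol apart, inside the margin.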